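`CC(=O)OC[n:2]1[n:9][n:7][c:6](-c2ccccc2)[n:8]1`

Both reactants are built on one tetrazole ring, with a phenyl group on C6 and a substituent on N2: `CC(=O)OC[n:2]1[n:9][n:7][c:6](-c2ccccc2)[n:8]1` carries an acetoxymethyl group and `CCC[n:2]1[n:9][n:7][c:6](-c2ccccc2)[n:8]1` a propyl group. In the ring N2 is bonded to N9 and N8, N7 lies between N9 and C6, and N8 closes the ring to C6. The step expels dinitrogen: C6-N7 breaks, N2-N9 breaks, and the N9 and N7 atoms leave as `N#N`. What stays behind is an open chain in which N8 links C6 to N2, with the formal negative charge on N2, the formal positive charge on N8 and N8 drawn triply bonded to C6, as in `CC(=O)OC[N-:2][N+:8]#[C:6]c1ccccc1` and `CCC[N-:2][N+:8]#[C:6]c1ccccc1`. The one change between the two members sits on N2, an atom that loses a bond in this step. The acetoxymethyl group places an ester oxygen on the carbon attached to N2, and the propyl group is a plain carbon chain.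

From these structures the forecaster reasoned that the propyl chain would neither help nor hinder the transition state much. It reasoned that the oxygen of the acetoxymethyl group would pull electron density out of N2. It expected negative charge to build on N2 as the N2-N9 bond lengthened along the path. A group withdrawing from N2 should therefore ease that developing charge and with it the loss of dinitrogen. The forecaster concluded that the acetoxymethyl member would have the lower barrier, and it guessed a size for the gap as well.

Barriers are counted from the minimum at the reactant end of the path; unless something else is named they are given in electronic energy, in the gas phase, at ωB97M-V/def2-TZVP//B3LYP-D3(BJ)/def2-SVP. The blind forecast that the acetoxymethyl member would have the lower barrier holds: the barrier in electronic energy above the minimum at the reactant end of the path at ωB97M-V/def2-TZVP//B3LYP-D3(BJ)/def2-SVP in the gas phase for the propyl member, 52.2 kcal/mol, is higher than that for the acetoxymethyl member, 46.3 kcal/mol. As for the size of the gap, the blind forecast of 1.5 kcal/mol for the gap by which the acetoxymethyl member would lie below the other, both barriers taken in electronic energy above the minimum at the reactant end of the path at ωB97M-V/def2-TZVP//B3LYP-D3(BJ)/def2-SVP in the gas phase, came out 4.4 kcal/mol too small. Read from one member to the other, the barrier in electronic energy above the minimum at the reactant end of the path at ωB97M-V/def2-TZVP//B3LYP-D3(BJ)/def2-SVP in the gas phase of the propyl member lies 5.9 kcal/mol above that of the acetoxymethyl member.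

The next question concerns the transition state of each member. The substituent stands on N2. The bond to ask about is N2-N9, then C6-N7. The bond orders are of Wiberg's kind, in the IAO basis, at B3LYP-D3(BJ)/def2-SVP. For these two bonds, the two members are about the same in the C6-N7 distance, the N2-N9 distance, the mean share of their change in bond order that the two breaking bonds have made and the synchronicity, all at the transition state. The position on the path comes next: the transition state is late in both members. Where the step ends is a matter of the products, the charged open chain and dinitrogen: the reaction energy in electronic energy between the minima at the two ends of the path at ωB97M-V/def2-TZVP//B3LYP-D3(BJ)/def2-SVP in the gas phase for the propyl member, 27.4 kcal/mol, is higher than that for the acetoxymethyl member, 19.7 kcal/mol. The acetoxymethyl member also shows a 39.4 kcal/mol barrier in electronic energy above the minimum at the reactant end of the path at B3LYP-D3(BJ)/def2-SVP in the gas phase for the acetoxymethyl member, and the propyl member shows a 44.3 kcal/mol barrier in electronic energy above the minimum at the reactant end of the path at B3LYP-D3(BJ)/def2-SVP in the gas phase for the propyl member.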